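`CCC(C)=[C:4]=[O:2].O=[C:8]=[CH:9]Br`

Take this reaction and ask which bonds among C9, C4, C8 and O2 have to be made and which have to give way: `CCC(C)=[C:4]=[O:2].O=[C:8]=[CH:9]Br>>CC/C(C)=[C:4]1/[O:2][C:8](=O)[C@@H:9]1Br`. As drawn, from left to right, this step is a [2+2] cycloaddition of two ketenes to a 4-alkylidene beta-lactone (the diketene type).

What are you looking at on the left? The first molecule is a ketene with C4 as its central carbon. C4 is double-bonded to O2 on one side and, on the other, to a carbon that carries an ethyl group and a methyl group. The second molecule is a ketene too. Its central carbon is C8, which is double-bonded to its own oxygen and to C9, and C9 carries one hydrogen and one bromine.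

Which atoms have to meet? Two bonds form, and each joins one ketene to the other. C9-C4 forms between the bromine-bearing carbon of the second molecule and the central carbon of the first. C8-O2 forms between the central carbon of the second molecule and the oxygen of the first.

And what gives way? Nothing breaks outright as drawn. C9-C8 drops to a single bond, and C4-O2 drops to a single bond.

What is new in the product? A four-membered ring now holds C4, O2, C8 and C9. C4 bears the double bond to the carbon with the ethyl and methyl groups, outside the ring. C8 keeps its own oxygen as a carbonyl group outside the ring, and C9 keeps its hydrogen and its bromine and is drawn as a stereocentre.

B3LYP-D3(BJ)/def2-SVP, gas phase, for energies, geometries and harmonic frequencies alike; in this class two molecules meet at the saddle point, and both barriers count from the separated molecules. The energy that vibrations keep at absolute zero, the zero-point energy, differs between starting point and saddle point: that difference is added. A correction of +0.8 kcal/mol leads from 17.8 kcal/mol in electronic energy to 18.6 kcal/mol with zero-point energy. 272 reactions counted for the class: a median correction of +1.3 kcal/mol, four in five between +0.8 kcal/mol and +1.9 kcal/mol. Among these reactions a correction of +1.3 kcal/mol brought the electronic barrier to the one with zero-point energy, within a margin of 0.6 kcal/mol, in at least four cases in five. For this reaction the sum is 19.1 kcal/mol, the computed barrier 18.6 kcal/mol: a gap of 0.5 kcal/mol, inside the margin.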